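What is the barrier of the step `[CH2:5]=[NH+:4][CH2-:2].CC(C)/[CH:3]=[CH:6]\C>>CC(C)[C@@H:3]1[CH2:2][NH:4][CH2:5][C@@H:6]1C`, and how does its value depend on the way it is counted? C2 and C5 carry only hydrogens and stand on either side of N4, which bears one hydrogen and the positive charge, and C2 bears the negative charge as drawn. C3 carries an isopropyl group and C6 a methyl group, the two cis across the C6-C3 double bond. C5-C6 and C2-C3 form as new bonds, while C6-C3 and C5-N4 each drop to a single bond. The product is a ring of five atoms.

As drawn, from left to right, this step is a 1,3-dipolar cycloaddition of an azomethine ylide to an alkene.

The forecaster reasoned that an ylide with no stabilising group should be high in energy and add readily. The forecaster judged that an alkene bearing only alkyl groups would offer no strong electronic match. It reasoned that the isopropyl and methyl groups would add cost as the termini approach. The forecaster concluded that the barrier should stand somewhat above that of the bare dipole with a plain terminal alkene. The forecaster reasoned that a carbon-carbon pi bond and the delocalised ylide would be traded for two new carbon-carbon sigma bonds in a closed-shell ring. It expected a strongly negative reaction energy. It expected the cis placing of the isopropyl and methyl groups to trim that release.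

Now the energy of the saddle point. Unless the sentence names something else, read every energy as electronic energy at ωB97M-V/def2-TZVP on geometries from B3LYP-D3(BJ)/def2-SVP in the gas phase and every barrier as measured from the separated molecules. The transition state computed for this step is the endo one; the exo one lies lower in energy. The calculation places the saddle point at a barrier of 4.2 kcal/mol at ωB97M-V/def2-TZVP//B3LYP-D3(BJ)/def2-SVP in the gas phase, in electronic energy, above the separated molecules. The blind forecast of 13.0 kcal/mol for the barrier in electronic energy above the separated molecules at ωB97M-V/def2-TZVP//B3LYP-D3(BJ)/def2-SVP in the gas phase lies 8.8 kcal/mol over the calculated value.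

The first correction gives a barrier of 6.2 kcal/mol at ωB97M-V/def2-TZVP//B3LYP-D3(BJ)/def2-SVP in the gas phase, in electronic energy with zero-point energy, above the separated molecules. Next comes a barrier of 5.2 kcal/mol at ωB97M-V/def2-TZVP//B3LYP-D3(BJ)/def2-SVP in the gas phase, in enthalpy, above the separated molecules. The ladder then reaches a barrier of 18.5 kcal/mol at ωB97M-V/def2-TZVP//B3LYP-D3(BJ)/def2-SVP in the gas phase, in free energy (harmonic, 1 atm), above the separated molecules. The treatment of the low modes yields a barrier of 18.7 kcal/mol at ωB97M-V/def2-TZVP//B3LYP-D3(BJ)/def2-SVP in the gas phase, in free energy (low modes after Grimme, 1 atm), above the separated molecules. For a free energy of dissolved species the standard state is a concentration of a mole per litre rather than a pressure of an atmosphere. With that standard state the calculation arrives at a barrier of 16.6 kcal/mol at ωB97M-V/def2-TZVP//B3LYP-D3(BJ)/def2-SVP in the gas phase, in free energy (harmonic, 1 M), above the separated molecules. The treated low modes then give a barrier of 16.8 kcal/mol at ωB97M-V/def2-TZVP//B3LYP-D3(BJ)/def2-SVP in the gas phase, in free energy (low modes after Grimme, 1 M), above the separated molecules.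

The count so far starts from the separated molecules. The two molecules also form a complex at the reactant end of the path. From that minimum the calculation finds a barrier of 7.9 kcal/mol at ωB97M-V/def2-TZVP//B3LYP-D3(BJ)/def2-SVP in the gas phase, in electronic energy, above the complex of the two partners. The same zero yields a barrier of 12.5 kcal/mol at ωB97M-V/def2-TZVP//B3LYP-D3(BJ)/def2-SVP in the gas phase, in free energy (harmonic, 1 M), above the complex of the two partners.

Last comes the place where the step leads. The step closes with a reaction energy of -60.1 kcal/mol at B3LYP-D3(BJ)/def2-SVP in the gas phase, in electronic energy, between the minima at the two ends of the path. The same two minima show a reaction energy of -68.3 kcal/mol at ωB97M-V/def2-TZVP//B3LYP-D3(BJ)/def2-SVP in the gas phase, in electronic energy, between the minima at the two ends of the path. The separated sides come to a reaction energy of -72.0 kcal/mol at ωB97M-V/def2-TZVP//B3LYP-D3(BJ)/def2-SVP in the gas phase, in electronic energy, between the separate, relaxed molecules of the two sides. The blind forecast of -58.0 kcal/mol for the reaction energy in electronic energy between the separate, relaxed molecules of the two sides at ωB97M-V/def2-TZVP//B3LYP-D3(BJ)/def2-SVP in the gas phase lies 14.0 kcal/mol over the calculated value.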